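A: In `C[C:7](=O)[O:1][C:4](=O)[OH:8]>>C[C:7](=O)[OH:8].O=[C:4]=[O:1]`, C7-O8 has to form while C7-O1 and C4-O8 break: how high is the barrier of that step?

B: In this step a carbon-oxygen bond forms, two carbon-oxygen bonds break and a carbon-oxygen single bond becomes a double bond; the steps of its class, steps that start from one molecule, taken from two public data sets and computed anew, all share this pattern of bonds between the same elements. Of a structure only the changing bonds, and which of them have an atom in common, decide on membership; 10 non-hydrogen atoms is the largest member's size.

Start with the one reactant, the mixed anhydride of acetic acid and carbonic acid. C7 is an acyl carbon: it carries the methyl group, a doubly bonded oxygen and the bridging oxygen O1. O1 links C7 to C4, the carbon of the carbonic part. C4 carries, besides O1, a doubly bonded oxygen and the hydroxyl oxygen O8, and O8 bears the hydrogen. No atom of the drawing has a formal charge. The reacting atoms lie in a chain, from C7 through O1 and C4 to O8. C7-O8 forms, which joins the two ends of that chain. C4-O8 breaks, and O8 passes with its hydrogen from C4 to C7. C7-O1 breaks, which parts the two carbons. C4-O1 rises to a double bond. At the saddle point the reacting atoms form a ring of four atoms. The new bond gives acetic acid, where C7 now bears the hydroxyl oxygen O8. The second product is carbon dioxide, where C4 bears two doubly bonded oxygens, O1 being one of them.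

In this class one molecule passes through the saddle point; its barriers here are measured from the minimum at the reactant end of the path, at B3LYP-D3(BJ)/def2-SVP, gas phase, on that level's own geometries and harmonic frequencies. Zero-point energy is what a molecule's vibrations keep at absolute zero; a barrier takes in its change from starting point to saddle point. With zero-point energy the barrier of this step reads 34.9 kcal/mol, in electronic energy 36.7 kcal/mol: they differ by the correction, -1.8 kcal/mol. Counted over 110 of the class's steps, the correction has a median of -2.7 kcal/mol; the middle four fifths reach from -3.4 kcal/mol to -1.6 kcal/mol; the step told here lies inside that range. The rule to carry over: electronic barrier less 2.7 kcal/mol gives the barrier with zero-point energy, within 1.1 kcal/mol for at least four in five counted steps. On this step the rule predicts 34.0 kcal/mol, the calculation finds 34.9 kcal/mol, 0.9 kcal/mol away, inside the margin.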